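`C[C@@H:9](CC=O)[C:5]#[N:6]`

C9-N6 forms and C9-C5 breaks in this reaction: `C[C@@H:9](CC=O)[C:5]#[N:6]>>C[C@@H:9](CC=O)[N+:6]#[C-:5]`

What changes in this step is this: a carbon-nitrogen bond forms and a carbon-carbon bond breaks; the class of this step holds steps that start from one molecule, taken from two public data sets and computed anew, that share one pattern of such changes with it. For the class it counts which bonds change and which of them share an atom, nothing else in the molecule; no member has more than 10 non-hydrogen atoms.

What is the starting molecule? It is an open-chain aldehyde with a cyano group on its branching carbon, and that branching carbon is C9. C9 carries one hydrogen, a methyl group, a methylene group that leads on to the aldehyde carbon, and C5.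

What sits at the other two reacting atoms? C5 is the cyano carbon, joined to C9 on one side and by a triple bond to N6 on the other. N6 is the end of the chain and has no further neighbour. Neither atom carries a formal charge as drawn.

How do the two changing bonds relate? Both meet at C9, and their other ends, C5 and N6, are neighbours in the reactant.

What is new in the product? The molecule is an isocyanide: C9 now bears N6, N6 carries a formal positive charge, and C5 is a terminal carbon with a formal negative charge.

Both barriers count from the minimum at the reactant end of the path, at B3LYP-D3(BJ)/def2-SVP in the gas phase, with geometries and harmonic frequencies of that level; in this class one molecule passes through the saddle point. A barrier with zero-point energy is the electronic barrier plus the change in the energy that vibrations retain at absolute zero. A correction of -2.0 kcal/mol leads from this step's barrier of 62.1 kcal/mol in electronic energy to 60.1 kcal/mol with zero-point energy. Four in five of 250 counted steps of the class show a correction from -3.1 kcal/mol to -1.7 kcal/mol, median -2.1 kcal/mol; this step's correction lies inside that range. The rule to carry over: electronic barrier less 2.1 kcal/mol gives the barrier with zero-point energy, within 1.0 kcal/mol for at least four in five counted steps. Here: 60.0 kcal/mol with the median correction, 60.1 kcal/mol by the calculation: 0.1 kcal/mol apart, inside the margin.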